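`C/[CH:6]=[CH:4]/C(=[OH+])/[CH:5]=[CH:3]/F`

A: The one bond to make is C6-C3, in `C/[CH:6]=[CH:4]/C(=[OH+])/[CH:5]=[CH:3]/F>>C[C@H:6]1[CH+:4]C(O)=[CH:5][C@@H:3]1F`. The reactant is an open chain: the carbon bearing oxygen stands between C4 and C5, C6 carries a methyl group and C3 carries fluorine.

B: And what breaks?

A: As drawn, no bond breaks. C6-C4 drops to a single bond and C5-C3 drops to a single bond, as does the carbon-oxygen bond, while the bond between C5 and the carbon bearing oxygen rises to a double bond. The product is a five-membered ring with a methyl group, a fluorine and a hydroxyl group on it. The formal positive charge stands on oxygen in the reactant and on C4 in the product. As drawn, from left to right, this step is a Nazarov cyclisation.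

B: So what is open? How high is the saddle point above the reactant, where does the count start, does the number move with the level or the medium, and where does the step end?

A: Take the height. Energies are given in electronic energy at ωB97M-V/def2-TZVP//B3LYP-D3(BJ)/def2-SVP in the gas phase, unless something else is named, and a barrier is counted from the reactant at its lowest located minimum. The calculation gives a barrier in electronic energy above the reactant at its lowest located minimum at ωB97M-V/def2-TZVP//B3LYP-D3(BJ)/def2-SVP in the gas phase that comes to 23.8 kcal/mol.

B: The path itself begins at a minimum, a starting point of its own. What does the count from there come to?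

A: The computed answer is a barrier in electronic energy above the minimum at the reactant end of the path at ωB97M-V/def2-TZVP//B3LYP-D3(BJ)/def2-SVP in the gas phase that comes to 21.3 kcal/mol.

B: Now keep the structures and change the level. What does each level give?

A: Keeping the structures of the saddle point and of the minima on both sides as B3LYP-D3(BJ)/def2-SVP gave them, the barrier in electronic energy above the reactant at its lowest located minimum in the gas phase is 27.0 kcal/mol at B3LYP-D3(BJ)/def2-SVP, 24.1 kcal/mol at M06-2X/6-311+G(d,p), 24.8 kcal/mol at M06-2X/6-31G(d), 24.6 kcal/mol at ωB97X-D/def2-TZVP and 23.8 kcal/mol at ωB97M-V/def2-TZVP.

B: How far does each of those move from the level that made the geometries?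

A: Take the shifts one at a time. Set against B3LYP-D3(BJ)/def2-SVP, M06-2X/6-311+G(d,p)//B3LYP-D3(BJ)/def2-SVP lowers the barrier, counted from the reactant at its lowest located minimum, by 2.9 kcal/mol, both in electronic energy in the gas phase. Then, set against B3LYP-D3(BJ)/def2-SVP, M06-2X/6-31G(d)//B3LYP-D3(BJ)/def2-SVP lowers the barrier, counted from the reactant at its lowest located minimum, by 2.2 kcal/mol, both in electronic energy in the gas phase. Last of the three, set against B3LYP-D3(BJ)/def2-SVP, ωB97X-D/def2-TZVP//B3LYP-D3(BJ)/def2-SVP lowers the barrier, counted from the reactant at its lowest located minimum, by 2.4 kcal/mol, both in electronic energy in the gas phase.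

B: And the continuum models of the two solvents, at the level of the geometries?

A: For one solvent, going from the gas phase to a conductor-like polarizable continuum model of acetonitrile at B3LYP-D3(BJ)/def2-SVP, in electronic energy, lowers the barrier, counted from the reactant at its lowest located minimum, by 3.3 kcal/mol, and going from the gas phase to the SMD (solvation model based on density) continuum model of acetonitrile at B3LYP-D3(BJ)/def2-SVP, in electronic energy, lowers the barrier, counted from the reactant at its lowest located minimum, by 4.8 kcal/mol. For the other solvent, going from the gas phase to a conductor-like polarizable continuum model of toluene at B3LYP-D3(BJ)/def2-SVP, in electronic energy, lowers the barrier, counted from the reactant at its lowest located minimum, by 2.0 kcal/mol, and going from the gas phase to the SMD (solvation model based on density) continuum model of toluene at B3LYP-D3(BJ)/def2-SVP, in electronic energy, lowers the barrier, counted from the reactant at its lowest located minimum, by 2.9 kcal/mol.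

B: Where does the step lead?

A: The path ends with a reaction energy in electronic energy between the minima at the two ends of the path at B3LYP-D3(BJ)/def2-SVP in the gas phase that comes to 16.5 kcal/mol. The calculation also has a reaction energy in electronic energy between the minima at the two ends of the path at ωB97M-V/def2-TZVP//B3LYP-D3(BJ)/def2-SVP in the gas phase that comes to 13.1 kcal/mol.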